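`N[C:4](=O)[O:5]O.C[C:6](C)=[CH2:1]`

Four bonds are at stake, C6-C4, C1-O5, C4-O5 and C6-C1, and they belong to this reaction: `N[C:4](=O)[O:5]O.C[C:6](C)=[CH2:1]>>C[C:6](C)([C:4](N)=O)[CH2:1][O:5]O`.

The class of this step gathers steps that start from two molecules, drawn from a public data set and recomputed at one level, in each of which, as here, a carbon-carbon bond forms, a carbon-oxygen bond forms, a carbon-oxygen bond breaks and a carbon-carbon double bond becomes a single bond. Membership goes by the changing bonds and by which of them share an atom, not by what else the molecules bear; the largest member has 10 non-hydrogen atoms.

What are the two molecules? In the first, the carbonyl carbon C4 bears three heteroatoms: an amino nitrogen, the doubly bonded oxygen and O5. O5 is bonded in turn to a hydroxy oxygen, giving a peroxide link. The second molecule is an alkene with two hydrogens on its methylene end C1 and two methyl groups on C6, which carries no hydrogen.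

Which atoms change partners? C4-O5 breaks. C6-C4 forms, so the carbon of the amide group is joined to the substituted alkene carbon. C1-O5 forms, so the peroxide oxygen O5 is joined to the methylene end. C6-C1 drops to a single bond.

What shape do the reacting atoms take? At the saddle point, C1, C6, C4 and O5 form a ring of four atoms.

What is new in the product? C6 now bears four carbon atoms: its two methyl groups, C1 and C4. C4 is a primary amide carbon, and C1 is a methylene carbon carrying the hydroperoxy group through O5.

The two barriers are taken from the separated molecules; one level serves throughout, B3LYP-D3(BJ)/def2-SVP, for geometries and harmonic frequencies too; free energies are for ideal gases at 1 atm each, 298.15 K; in this class two molecules meet at the saddle point. Three terms lead from the electronic barrier to the free energy of activation: zero-point energy, thermal enthalpy, and minus the temperature times the entropy, each as a change. In free energy the barrier of this step reads 66.7 kcal/mol, in electronic energy 53.5 kcal/mol: they differ by the correction, +13.2 kcal/mol. Taken alone the entropy term amounts to +13.3 kcal/mol; joining two freely moving molecules into one unit at the saddle point trades translation and rotation for vibration. In the 170 steps counted for this class the median correction is +12.6 kcal/mol, four in five from +9.8 kcal/mol to +14.2 kcal/mol; this step's correction lies inside that range. On a further step of the class add 12.6 kcal/mol to the electronic barrier and keep a margin of 2.8 kcal/mol: that held in at least four of five counted steps. Here: 66.1 kcal/mol by the sum, 66.7 kcal/mol by the calculation: 0.6 kcal/mol apart, inside the margin.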